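`C=C[N:1]=[N+:2]=[N-:9].CC[C:4](C)=[CH2:6]>>C=C[N:1]1[N:2]=[N:9][CH2:6][C@:4]1(C)CC`

`C[N:1]=[N+:2]=[N-:9].CC[C:4](C)=[CH2:6]>>CC[C@:4]1(C)[N:1](C)[N:2]=[N:9][CH2:6]1`

The pair shown is made of two reactions of a single class: from left to right as drawn, a 1,3-dipolar cycloaddition of an azide to an alkene each time.

Both reactions use the same alkene, in which C4 carries a methyl and an ethyl group and is double-bonded to the methylene end, C6. Each also uses an azide, a chain of three nitrogens, N1, N2 and N9, with a plus charge drawn on N2 and a minus charge on N9. The left-hand side of each reaction holds these two separate molecules. The right-hand side holds one neutral molecule, a ring of five atoms that runs N1, N2, N9, C6, C4 and back to N1. Two new bonds appear on that side: N1-C4 and N9-C6. N1-N2 drops to a single bond, and C4-C6 drops to a single bond. The formal charges on N2 and N9 are gone. The one group that is changed sits on N1: the vinyl member has a vinyl group there, attached through one of its carbons, and the methyl member has a methyl group. N1 is itself an atom whose bonds change. On the left-hand side the group is on the end nitrogen of the azide chain; on the right-hand side it is on a ring nitrogen bonded to N2 and C4.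

The same structures, those optimised at B3LYP-D3(BJ)/def2-SVP, are used at both levels; neither the kind of energy nor the medium changes: each number is an electronic reaction energy in the gas phase; right-hand side less left-hand side, taken between the separate, relaxed molecules of the two sides: that is either member's reaction energy; lower means further towards the negative; at 1.0 kcal/mol or less apart, two reaction energies are too close to call.

Taken at B3LYP-D3(BJ)/def2-SVP, the reaction energy is -29.7 kcal/mol in the vinyl member's case and -28.3 kcal/mol in the methyl member's; the vinyl member's reaction energy is the lower of the two, by 1.4 kcal/mol.

At B3LYP-D3(BJ)/def2-TZVP, -23.4 kcal/mol is computed as the reaction energy of the vinyl member, -21.4 kcal/mol as that of the methyl member; the vinyl member's reaction energy is the lower of the two, by 2.0 kcal/mol.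

The methyl member's reaction energy less the vinyl member's equals the energy of an exchange on paper, in which the methyl member's reaction runs forwards and the vinyl member's backwards.

On going from B3LYP-D3(BJ)/def2-SVP to B3LYP-D3(BJ)/def2-TZVP the reaction energy of the vinyl member shifts by +6.3 kcal/mol, the one of the methyl member by +6.9 kcal/mol; the difference was +1.4 kcal/mol and becomes +2.0 kcal/mol: a change of 0.6 kcal/mol.

Within the class (490 counted pairs from 505 reactions), the median sizes are 6.8 kcal/mol for the shift of a reaction energy and 0.4 kcal/mol for the change of a difference; in eight pairs out of ten the change stays at 0.9 kcal/mol or less; a lower member is named at B3LYP-D3(BJ)/def2-SVP in 350 pairs; at B3LYP-D3(BJ)/def2-TZVP that member stays lower in 299, gives way in 1, and the call is too close in 50; this pair is part of that count.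

Looking ahead to the next pair of this class, the difference at B3LYP-D3(BJ)/def2-TZVP can be put equal to the one at B3LYP-D3(BJ)/def2-SVP, a rule that is off by 0.9 kcal/mol or less eight times out of ten; of the 350 ranked pairs the ranking survives in 299; for a single reaction energy the median shift is 6.8 kcal/mol, two times the difference's 0.4 kcal/mol or more; the 0.9 kcal/mol reflects how the differences scatter, not how accurate either level is.

The rule, applied to this pair, misses by 0.6 kcal/mol, within the 0.9 kcal/mol allowed; and the vinyl member keeps the lower reaction energy from B3LYP-D3(BJ)/def2-SVP to B3LYP-D3(BJ)/def2-TZVP.

How often such an estimate holds was counted on some computed cases of the class; for further cases it may hold less often.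

On the same geometries the more reliable ωB97M-V/def2-TZVP gives reaction energies of -32.5 kcal/mol for the vinyl member and -31.3 kcal/mol for the methyl member.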